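The cyanomethyl member: `C/[N+:7]([CH2-:8])=[CH:4]/[C:6](C)=O.N#CC[CH:1]=[CH2:5]>>C[N:7]1[CH2:8][C@H:1](CC#N)[CH2:5][C@@H:4]1[C:6](C)=O`. The nitro member: `C/[N+:7]([CH2-:8])=[CH:4]/[C:6](C)=O.O=[N+]([O-])[CH:1]=[CH2:5]>>C[N:7]1[CH2:8][C@H:1]([N+](=O)[O-])[CH2:5][C@@H:4]1[C:6](C)=O`. The two reactions shown share their class: either one, taken from left to right as drawn, is a 1,3-dipolar cycloaddition of an azomethine ylide to an alkene.

Both reactions start from the same ylide, and both end in a ring of five atoms: N7, C8, C1, C5 and C4. On the left-hand side of each stand two molecules. One is the ylide, in which N7 carries a methyl group and is joined to the methylene end C8 and to C4, which bears an acetyl group. The other is a terminal alkene, with C5 as its methylene end and C1 as the carbon that bears the group. On the right-hand side stands one molecule, a saturated ring with a methyl group on its nitrogen. That ring has two bonds that the left-hand side lacks: C4-C5 and C8-C1. C1-C5 drops to a single bond, the carbon-nitrogen double bond of the ylide becomes a single bond, and the formal charges of the ylide are gone. The one change from member to member is the group on C1. In the cyanomethyl member, a methylene carbon is bonded to C1 and carries the cyano group. In the nitro member, the nitrogen of the nitro group is bonded to C1. On both sides of each reaction, the group stands on C1, an end of the new bond C8-C1.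

Lower means more negative or less positive, and a lower member is named only where the two differ by more than 1.0 kcal/mol; for both members the reaction energy is taken between the separate, relaxed molecules of the two sides, right-hand side less left-hand side; neither the level nor the medium changes: each number is a reaction energy at B3LYP-D3(BJ)/def2-SVP in the gas phase; structures are not part of the comparison: reactants and products are those of B3LYP-D3(BJ)/def2-SVP, and so are the harmonic frequencies; in the free energies the temperature is 298.15 K and each molecule is an ideal gas at 1 atm; two molecules end as one in both reactions: translation and rotation are given up for vibration, a loss of entropy that the free energy counts and the electronic energy does not. In electronic energy the reaction energy of the cyanomethyl member is -52.5 kcal/mol and that of the nitro member -55.5 kcal/mol: the nitro member is lower in reaction energy by 3.0 kcal/mol. In free energy, -34.6 kcal/mol is computed as the reaction energy of the cyanomethyl member, -37.2 kcal/mol as that of the nitro member; the difference comes to 2.6 kcal/mol, and the lower value belongs to the nitro member. Run the nitro member's reaction forwards and the cyanomethyl member's backwards, on paper: the energy of that exchange is the nitro member's reaction energy less the cyanomethyl member's. The shifts from electronic energy to free energy are +17.9 kcal/mol (the cyanomethyl member) and +18.3 kcal/mol (the nitro member); that takes the difference from -3.0 kcal/mol to -2.6 kcal/mol: a change of 0.4 kcal/mol. For 381 pairs from 354 reactions of the class, the median shift of a reaction energy is 18.6 kcal/mol in size, the median change of a difference 0.5 kcal/mol; eight in ten differences change by 1.0 kcal/mol or less; a lower member can be named in electronic energy in 298 pairs: in free energy the same member is lower in 278, the other in none, and the call is too close in 20; this pair was itself counted. If the pair is a new one of this class, the difference in electronic energy serves as the estimate in free energy, to within 1.0 kcal/mol eight times out of ten; of the 298 ranked pairs the ranking survives in 278; the 0.5 kcal/mol of a difference compares with 18.6 kcal/mol for a reaction energy on its own: at least double; the 1.0 kcal/mol reflects how the differences scatter, not how accurate the harmonic treatment is. In this pair the difference changes by 0.4 kcal/mol, within the rule's 1.0 kcal/mol; the ranking is the same both times: the nitro member lies lower in electronic energy and in free energy.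

How often such an estimate holds was counted on some computed cases of the class; for further cases it may hold less often.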